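`O=[C:1]1[NH:8]N[C:6](=O)[CH2:3]1`

Two carbonyl groups flank the methylene carbon C3 in the five-membered ring of `O=[C:1]1[CH2:3][C:6](=O)N[NH:8]1`: C1 and C6 each bear one carbonyl oxygen, and each is also bonded to one of two adjacent ring nitrogens, both of which carry a hydrogen. N8 is the nitrogen on C1, and the second ring nitrogen is the one on C6. In the reactant, that second nitrogen alone separates N8 from C6. The step as drawn is `O=[C:1]1[NH:8]N[C:6](=O)[CH2:3]1>>O=[C:1]=[CH2:3].O=[C:6]1N[NH:8]1`. What changes in this step is this: a carbon-nitrogen bond forms, a carbon-carbon bond breaks, a carbon-nitrogen bond breaks and a carbon-carbon single bond becomes a double bond; the class of this step holds steps that start from one molecule, taken from two public data sets and computed anew, that share one pattern of such changes with it. Of a structure only the changing bonds, and which of them have an atom in common, decide on membership; 10 non-hydrogen atoms is the largest member's size. Two ring bonds break, N8-C1 and C3-C6, and one new bond forms, N8-C6, between atoms that are not joined in the reactant. C3-C1 rises to a double bond. At the saddle point the reacting atoms C1, C3, C6 and N8 form a ring of four atoms. One product is ketene, `[CH2:3]=[C:1]=O`, in which C1 bears two double bonds, one to its oxygen and one to C3, and C3 is a methylene end. The other product, `O=[C:6]1N[NH:8]1`, is a new three-membered ring of C6, N8 and the second nitrogen, in which the carbonyl carbon C6 is bonded to both nitrogens. Electronic energies in the gas phase, barriers from the minimum at the reactant end of the path; both levels on geometries from B3LYP-D3(BJ)/def2-SVP. From B3LYP/def2-SVP to B3LYP-D3(BJ)/def2-SVP this step's barrier goes from 97.2 kcal/mol to 96.7 kcal/mol: by -0.5 kcal/mol. Over 419 steps of the class, computed alike, that change has a median of -0.5 kcal/mol; its middle eight tenths run from -1.5 kcal/mol to +0.1 kcal/mol: this step lies inside that span. A small median move, -0.5 kcal/mol: the allowance is what to mind; for a next step of this class computed alike, add the class's median to its barrier at B3LYP/def2-SVP and allow 1.0 kcal/mol either way for the barrier at B3LYP-D3(BJ)/def2-SVP: of the steps counted, eight of ten or more bear that out. This step's own barriers, 97.2 kcal/mol at B3LYP/def2-SVP and 96.7 kcal/mol at B3LYP-D3(BJ)/def2-SVP, differ by 0.5 kcal/mol; once the median is added the distance is 0.0 kcal/mol (the sum: 96.7 kcal/mol): within the allowance. The 419 steps counted include this step.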